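`c1ccc([N+:5](=[CH2:8])[O-:1])cc1.NC(=O)[CH:4]=[CH2:7]`

The ring in which the bonds change has five members: O1, N5 and C8 come from one partner, C4 and C7 from the other. The three-atom unit belongs to `c1ccc([N+:5](=[CH2:8])[O-:1])cc1`, where N5 carries a phenyl group and a formal positive charge, O1 a formal negative charge, and C8 is a terminal methylene end drawn with a double bond to N5. The two-atom unit is the alkene of `NC(=O)[CH:4]=[CH2:7]`, in which C4 bears the carboxamide group and C7 is the unsubstituted methylene end. In the product `NC(=O)[C@@H:4]1[CH2:8][N:5](c2ccccc2)[O:1][CH2:7]1` these five atoms make up a saturated five-membered ring.

Reading the drawn structures side by side gives the list of changes. C8-C4 forms and O1-C7 forms, so the oxygen ends up on the unsubstituted alkene carbon and the methylene carbon of the first partner on the carbon that bears the amide. C8-N5 drops to a single bond, and C4-C7 drops to a single bond. The formal charges on N5 and O1 are gone in the product. The computed saddle point has the endo shape, with the amide carbonyl group s-cis to the reacting C4-C7 double bond.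

Three questions remain open for this case. Where on the path does the transition state lie? Do the two new bonds change together or one after the other? How high is the barrier?

Two conventions are needed for what comes next: the bond orders are of Wiberg's kind, in the IAO basis and the charges are IAO charges. As to energies, unless something else is named, an energy here is an electronic energy at B3LYP-D3(BJ)/def2-SVP in the gas phase, and a barrier is counted from the complex of the two partners.

At the reactant end, the quantities to look at are the two distances across which the ring must close, from C8 to C4 and from O1 to C7. In the calculation, 1% into the stretch of the path in which the bonds change, the electronic energy at B3LYP-D3(BJ)/def2-SVP in the gas phase stands at 1.5 kcal/mol above the complex of the two partners; C8-C4 is 2.75 Å long (bond order 0.06), O1-C7 is 2.47 Å long (0.10).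

The next place to look is near the top of the profile, with attention to the same two contacts and their bond orders. There, 49% into that stretch the energy stands at 7.6 kcal/mol; C8-C4 is 2.23 Å long (bond order 0.35), O1-C7 is 2.01 Å long (0.41). As for the location of the saddle point itself, the transition state comes at 47% of the stretch of the path in which the bonds change.

The question of sequence is one that single points are not asked to settle in this discussion; the treatment of the whole path speaks to it. By that analysis, along the path O1-C7 and C8-C4 change together.

There remains the height of the climb. The path's own profile corresponds to a barrier in electronic energy above the complex of the two partners at B3LYP-D3(BJ)/def2-SVP in the gas phase that comes to 7.5 kcal/mol. A single-point evaluation on the same geometries yields a barrier in electronic energy above the complex of the two partners at ωB97M-V/def2-TZVP//B3LYP-D3(BJ)/def2-SVP in the gas phase that comes to 10.5 kcal/mol.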